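The first reaction is `N[C:8]1=C[CH:2]=[CH:7][C:10]1=O>>N[C:8]1=C[C@@H:2]1[CH:7]=[C:10]=O`. C8 is the ring carbon that bears the amino group and a double bond to the one unlabelled ring carbon. C10 is the carbonyl carbon, joined to C8 on one side and to C7 on the other, with its oxygen outside the ring. C7 and C2 are the two ring carbons of the other double bond, each with a hydrogen of its own. C2 is bonded to the unlabelled carbon, and that carbon to C8. The ring has five members, all of them carbon.

Now the changes in that ring. C8-C2 forms across the ring, between two atoms that the unlabelled carbon already joins. C10-C8 breaks, and the carbonyl carbon leaves the ring. C7-C2 drops to a single bond. C10-C7 rises to a double bond. At the transition state C8, C2, C7 and C10 form a ring of four atoms.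

The end of the drawing holds a three-membered ring of C8, C2 and the unlabelled carbon. The amino group is still on C8, and the double bond from C8 to the unlabelled carbon is still there. On C2 hangs a chain of two carbon atoms: C7 keeps its hydrogen, and C10 ends in the oxygen, with a double bond on each side of C10. C2 is now a stereocentre, drawn with a fixed configuration.

The second reaction is `C=C1C[N:11](C)[CH:1](C)[NH:12]1>>C=C(C[NH:11]C)/[NH+:12]=[C-:1]/C`. N11 is a ring nitrogen that carries a methyl group and is bonded to a ring methylene on one side and to C1 on the other. C1 is the ring carbon between the two nitrogen atoms, and it bears a methyl group and H1. H1 is the hydrogen on C1. N12 is the other ring nitrogen, with a hydrogen of its own, bonded to C1 and to the ring carbon that carries an exocyclic methylene end. The ring has five members: three carbon atoms and two nitrogen atoms.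

Here a hydrogen changes place. H1 moves from C1 to N11: C1-H1 breaks and N11-H1 forms. C1-N11 breaks, and the ring opens there. C1-N12 rises to a double bond. At the transition state three of the four named atoms form a ring, and a bond that changes lies outside it.

The end of this drawing is an open chain. N11 now holds its methyl group, the methylene and the former H1. The carbon with the exocyclic methylene end links that methylene to N12. N12 keeps its hydrogen and carries a formal plus charge. C1 carries a formal minus charge and keeps its methyl group, with the hydrogen gone from it.

The two drawings share a start: a five-membered ring with an exocyclic double bond, the carbonyl group in the first reaction and the methylene end in the second. In both, one bond of the ring breaks. They part in what comes out: the first reaction ends with a three-membered ring and a side chain, the second with an open chain and two formal charges. The nitrogen of the first reaction stands outside the ring, in the amino group, while both nitrogen atoms of the second stand in the ring. In the first reaction the hydrogens sit on the amino group and on the ring carbons other than C8 and C10, and each stays on its atom. In the second reaction the hydrogens sit on the methyl groups, the methylene groups, C1 and N12, and H1 changes atom.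

Side by side, one or more of the bonds that form or break in the second reaction end at a hydrogen atom, in the first reaction none does; both start from one molecule and end as one; the two are paired because their electronic barriers lie within 5.0 kcal/mol, their heavy atoms within three, they share no molecule and are not of one class.

The level is ωB97M-V/def2-TZVP on geometries from B3LYP-D3(BJ)/def2-SVP in the gas phase throughout; each barrier is counted from the minimum at the reactant end of the path. A frequency calculation at B3LYP-D3(BJ)/def2-SVP gives the zero-point and thermal terms; the temperature is 298.15 K.

The first reaction's barrier in kcal/mol: electronic energy 75.2; with zero-point energy 72.1; enthalpy 72.6; free energy (harmonic, 1 atm) 71.2; free energy (low modes after Grimme, 1 M) 71.4.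

From electronic energy to free energy, the second reaction's barrier in kcal/mol reads 72.6 (electronic energy), 67.5 (zero-point energy added), 67.9 (enthalpy), 66.4 (free energy, harmonic, 1 atm), 66.6 (free energy, low modes after Grimme, 1 M).

A move of the standard state from 1 atm to 1 M changes neither free-energy barrier: one species goes in and one saddle point comes out in each reaction. What is left of the last step once the standard state is set aside, +0.2 in the first reaction and +0.2 kcal/mol in the second, is the low modes' treatment after Grimme.

In electronic energy the first reaction's barrier is the higher by 2.6 kcal/mol, in free energy (low modes after Grimme, 1 M) by 4.8 kcal/mol: the gap has grown by 2.2 kcal/mol. Zero-point energy changes the first reaction's barrier less the second's by +2.0, the step to enthalpy by +0.1, the step to free energy by +0.1 and the last step by 0.0 kcal/mol; a plus raises the first reaction's barrier against the second's. Of the four steps zero-point energy moves the gap most; in 74 of every 100 pairs of this kind (a hydrogen at the changing bonds in one reaction alone; both from one molecule to one) chosen as this one is, computed alike, in which one step leads at all, the same step leads. With zero-point energy the second reaction's barrier changes by -5.1 and the first reaction's by -3.1 kcal/mol: the lower step is the second reaction's.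

In the second reaction C1-H1 joins H1 to the ring carbon between N11 and N12, the carbon that also bears a methyl group.

Counted off the drawings, the first reaction has five bonds to hydrogen at its start and the second twelve. Above 2,500 cm-1 the first reaction has five modes in the reactant and five at the saddle point, the second twelve and eleven; in both the first count equals the number of bonds to hydrogen atoms; the second reaction has one such mode fewer at its saddle point and one bond to hydrogen that breaks, C1-H1; the first reaction has none fewer and none that breaks. The modes above 2,500 cm-1 move the first reaction's barrier by -0.8 and the second's by -5.3 kcal/mol: the second reaction's part is the lower; all other modes together move the first's by -2.3 and the second's by +0.2 kcal/mol.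

In this pair, as in 79 of 100 of its kind, the lower zero-point step is that of the reaction with a hydrogen among the atoms whose bonds form or break; here every pair of the kind is counted, whichever step leads, and only the two zero-point steps are compared. Stretches of bonds to hydrogen make up the modes above 2,500 cm-1; the second reaction's saddle point has one such stretch fewer than the reactant, that of the bond to hydrogen that breaks, and that stretch's zero-point energy comes off the barrier; of the gap of 4.5 kcal/mol that the modes above 2,500 cm-1 put between the two zero-point steps, all other modes together close 2.5 kcal/mol again.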